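Start with what the drawings alone can support. The bromo member is `Br[c:2]1o[cH:4][cH:5][cH:9]1.CC(=O)OC[CH:8]=[O:7]>>CC(=O)OC[C@H:8]1[C@H:4]2O[C@:2](Br)([CH:9]=[CH:5]2)[O:7]1`, and the ethyl member is `CC[c:2]1o[cH:4][cH:5][cH:9]1.CC(=O)OC[CH:8]=[O:7]>>CC[C@:2]12O[C@H:4]([CH:5]=[CH:9]1)[C@@H:8](COC(C)=O)[O:7]2`. The aldehyde `CC(=O)OC[CH:8]=[O:7]` is common to both. The five-membered rings differ in one group: bromine in `Br[c:2]1[cH:9][cH:5][cH:4]o1`, an ethyl group in `CC[c:2]1[cH:9][cH:5][cH:4]o1`. Two bonds form, C4-C8 and C2-O7. The varied group therefore sits directly on a reacting atom, C2, and it stays there in the product. C4, the other ring carbon that gains a bond, carries only its hydrogen in both members.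

What should changing this group do? The forecaster reasoned that the ring would act as the electron-rich partner and the carbonyl as the electron-poor one. It reasoned that the barrier should fall as the ring became richer in electrons. The forecaster pictured C2 with positive character at the transition state. An ethyl group should feed electron density into the ring and ease that charge. Bromine should pull density away by induction and give back little through its lone pairs. The forecaster concluded that the ethyl member would have the lower barrier and guessed the size of the gap.

Unless something else is named, barriers are counted from the separated molecules and given in electronic energy, in the gas phase, at ωB97M-V/def2-TZVP//B3LYP-D3(BJ)/def2-SVP. The blind forecast that the ethyl member would have the lower barrier holds: the barrier in electronic energy above the separated molecules at ωB97M-V/def2-TZVP//B3LYP-D3(BJ)/def2-SVP in the gas phase for the ethyl member, 19.9 kcal/mol, is lower than that for the bromo member, 23.2 kcal/mol. Between the two members, the barrier in electronic energy above the separated molecules at ωB97M-V/def2-TZVP//B3LYP-D3(BJ)/def2-SVP in the gas phase of the bromo member lies 3.3 kcal/mol above that of the ethyl member. On the size of that difference, the blind forecast of 1.5 kcal/mol for the gap by which the ethyl member would lie below the other, both barriers taken in electronic energy above the separated molecules at ωB97M-V/def2-TZVP//B3LYP-D3(BJ)/def2-SVP in the gas phase, came out 1.8 kcal/mol too small, which counts as a hit.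

A barrier alone says nothing about the structures at its top, so each transition state has to be examined. The calculated path is exo in both members, and the reacting atoms form a ring of six atoms. The bond orders are of Wiberg's kind, in the IAO basis, at B3LYP-D3(BJ)/def2-SVP. How far has C2-O7, the bond at the changed carbon, come at the transition state, and how long is it? The same questions apply to C4-C8, the bond at the unchanged end. The two members are about the same in the C4-C8 distance, the C2-O7 distance, the share of its change in bond order that C4-C8 has made and the share of its change in bond order that C2-O7 has made, all at the transition state.

Within each member, which new bond has moved further? At the transition state of the bromo member, C2-O7 is less advanced than C4-C8, and C4-C8 is further along than C2-O7 at the transition state of the ethyl member. Where on the path do these saddle points stand? The transition state is central in both members.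

Where does the step end? The reaction energy in electronic energy between the separate, relaxed molecules of the two sides at ωB97M-V/def2-TZVP//B3LYP-D3(BJ)/def2-SVP in the gas phase for the ethyl member, -2.3 kcal/mol, and that for the bromo member, -2.8 kcal/mol, are about the same.

A sceptic looks once more at the two barriers. The barrier in electronic energy above the separated molecules at B3LYP-D3(BJ)/def2-SVP in the gas phase for the bromo member, 20.8 kcal/mol, is higher than that for the ethyl member, 18.1 kcal/mol.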